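`c1cc(-c2cc[c:4]([N+:9]#[C-:1])cc2)co1`

For C4-C1 to be made and C4-N9 to be broken in `c1cc(-c2cc[c:4]([N+:9]#[C-:1])cc2)co1>>c1cc(-c2cc[c:4]([C:1]#[N:9])cc2)co1`, how high is the barrier of the step?

The step drawn here, read from left to right, is a rearrangement of an isocyanide to a nitrile.

The reactant, `[C-:1]#[N+:9][c:4]1ccc(-c2ccoc2)cc1`, is built from a benzene ring and a furan ring, joined by a single bond between two ring carbons. The benzene ring carries two substituents, on opposite ring carbons. On C4 stands the isocyano group: C4 is bonded to N9, N9 is triple-bonded to C1, and C1 is the terminal atom of the group, bonded to nothing else. As drawn, N9 bears a formal positive charge and C1 a formal negative charge, and the molecule as a whole is neutral. C4 is a ring carbon that bears no hydrogen, and its bonds to its two neighbours in the benzene ring are the same on both sides of the reaction. The other substituent is the furan ring, five-membered, with one oxygen and four carbons. The carbon that joins it to the benzene ring has no bond to the oxygen, though one of its ring neighbours does.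

Three atoms react: C4, C1 and N9. One bond forms and one breaks: C4-C1 forms, and C4-N9 breaks. The triple bond between the two atoms of the group is drawn on both sides, and no hydrogen is attached to any of the three reacting atoms. In the product, `[N:9]#[C:1][c:4]1ccc(-c2ccoc2)cc1`, C4 bears the new bond to C1, which is the carbon of the cyano group: C1 now stands between C4 and N9, N9 is the terminal atom, and both are drawn without formal charge. The furan ring is drawn unchanged.

Electronic energies in the gas phase, barriers from the reactant at its lowest located minimum; both levels on geometries from B3LYP-D3(BJ)/def2-SVP.

41.9 kcal/mol at B3LYP-D3(BJ)/def2-SVP, 39.1 kcal/mol at B3LYP-D3(BJ)/def2-TZVP: this step's barrier moves by -2.8 kcal/mol between the two.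

The 192 steps of its class computed alike show -2.8 kcal/mol in the median for that change, eight of ten between -3.4 kcal/mol and -2.5 kcal/mol: this step lies inside that span.

The barrier at B3LYP-D3(BJ)/def2-SVP with the class's median added came within 0.6 kcal/mol of the barrier at B3LYP-D3(BJ)/def2-TZVP in eight of ten or more of these steps: allow for as much on a next step of the class.

For this step too the sum came within the allowance: 39.1 kcal/mol, 0.0 kcal/mol from its barrier at B3LYP-D3(BJ)/def2-TZVP.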